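Look at the reaction as drawn, `C[CH2:9][C:3][N:6](C)C>>C/[CH:9]=[CH:3]/[N:6](C)C`, and begin with the groups on the reacting atoms. What sits on C3? On the left it has two neighbours: C9 and N6, the nitrogen of a dimethylamino group. No hydrogen is drawn on C3, and no charge. A neutral carbon with two bonds is a carbene, and this carbene carbon carries its amino group directly. What sits next to it? C9 is a methylene carbon: it carries a methyl group, the hydrogen named H9 and a second hydrogen, and it is bonded to C3. The chain therefore runs from the methyl group through C9 to C3, and on to N6 with its two methyl groups.

Now the right side. What is different there? C3 carries the former H9 and N6, and C9 carries the methyl group and one hydrogen. C3 and C9 are joined by a double bond, and the nitrogen stands directly on one of its carbons, so the product is an enamine. As drawn, the methyl group on C9 and the amino group on C3 stand trans across that double bond.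

Which bonds must change to get from left to right? H9-C9 breaks. H9-C3 forms. C9-C3 rises to a double bond. The link from C3 to N6 is drawn single on both sides. The carbon skeleton is the same in both structures, and one hydrogen changes place, from a carbon to its neighbour. One molecule goes in and one comes out. How high is the pass for that shift?

No structure was relaxed in a solvent: each number there rests on single points at the gas-phase geometries and is set against the gas phase; energies are electronic, at B3LYP-D3(BJ)/def2-SVP, the barrier counted from the minimum at the reactant end of the path; 0.5 kcal/mol or less counts as about the same. For H9 to pass from C9 to C3, the calculation finds a barrier of 28.2 kcal/mol in the gas phase. Acetonitrile raises the barrier by 2.2 kcal/mol in the conductor-like model and raises it by 2.4 kcal/mol in SMD. Toluene raises the barrier by 1.1 kcal/mol in the conductor-like model and raises it by 0.9 kcal/mol in SMD. Of the two solvents in the conductor-like model, acetonitrile gives the higher barrier, by 1.1 kcal/mol. Back to the atoms of the step: H9 starts on C9 and ends on C3. By charge is meant the IAO charge. The named atoms are C3, the carbene carbon as drawn; C9, the methylene carbon beside it; H9, the hydrogen on C9; and N6, the amino nitrogen on C3: at these atoms H9-C9 breaks, H9-C3 forms and C9-C3 rises to a double bond. At the transition state the named atoms bear 0.16 e more charge, signs aside, than at the reactant end of the path. Of every 100 steps computed alike whose named atoms bear over 0.10 e more charge, signs aside, at the transition state, acetonitrile in the conductor-like model lowers the barrier in 62, leaves it about the same in 21 and raises it in 17: this step is one of the 17 with the higher barrier; in SMD acetonitrile raises this step's barrier.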